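`O[C:4](O)=[O:2].N[C:8](=O)[OH:7]`

Student: What happens to the barrier of this four-centre exchange when the group on C4 is a methyl group in place of a hydroxy group?

Tutor: Begin with the drawn structures. In the hydroxy member the partners are `O[C:4](O)=[O:2]` and `N[C:8](=O)[OH:7]`, and they give `N[C:8](=O)[O:2][C:4](O)(O)[OH:7]`. In the methyl member the carbamic partner is unchanged and the other partner is `C[C:4](O)=[O:2]`, which ends as `C[C:4](O)([O:2][C:8](N)=O)[OH:7]`. The whole step for the hydroxy member is `O[C:4](O)=[O:2].N[C:8](=O)[OH:7]>>N[C:8](=O)[O:2][C:4](O)(O)[OH:7]`. C4-O7 forms, O2-C8 forms, and C8-O7 breaks. The four reacting atoms C4, O2, C8 and O7 make a ring of four atoms at the transition state. The varied group sits directly on C4, an atom that receives a new bond, and it is one atom away from O2.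

What would one expect from that alone? The forecaster reasoned that a hydroxy group on C4 would share its lone pair with the carbonyl group and would steady the planar starting acid. It reasoned that turning C4 tetrahedral should then cost extra energy, and that C4 should be a poorer target for O7. The forecaster thought that the extra hydroxy group would also pull density from O2 and should weaken its attack on C8. A methyl group was expected to do none of this, and the methyl member should therefore cross more easily.

Now the energies need a convention: energies are given in electronic energy at ωB97M-V/def2-TZVP//B3LYP-D3(BJ)/def2-SVP in the gas phase, unless something else is named, and a barrier is counted from the complex of the two partners. On the two barriers: the blind forecast that the methyl member would have the lower barrier holds: the barrier in electronic energy above the complex of the two partners at ωB97M-V/def2-TZVP//B3LYP-D3(BJ)/def2-SVP in the gas phase for the methyl member, 60.8 kcal/mol, is lower than that for the hydroxy member, 64.7 kcal/mol. For the pair the calculation gives this difference: the barrier in electronic energy above the complex of the two partners at ωB97M-V/def2-TZVP//B3LYP-D3(BJ)/def2-SVP in the gas phase of the hydroxy member lies 3.9 kcal/mol above that of the methyl member. On the size of the gap: the blind forecast of 3.0 kcal/mol for the gap by which the methyl member would lie below the other, both barriers taken in electronic energy above the complex of the two partners at ωB97M-V/def2-TZVP//B3LYP-D3(BJ)/def2-SVP in the gas phase, came out 0.9 kcal/mol too small, which counts as a hit.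

Next, where each step ends. The calculation finds that the reaction energy in electronic energy between the minima at the two ends of the path at ωB97M-V/def2-TZVP//B3LYP-D3(BJ)/def2-SVP in the gas phase for the methyl member, 8.7 kcal/mol, is lower than that for the hydroxy member, 17.0 kcal/mol.

Then the transition states, for which one more convention is needed: bond orders are Wiberg bond orders in the IAO basis, at B3LYP-D3(BJ)/def2-SVP. According to the calculation, the transition state is central in both members. It also finds that the two members are about the same in the mean share of their change in bond order that the three forming and breaking bonds have made, the share of its change in bond order that C4-O7 has made, the share of its change in bond order that C8-O7 has made and the synchronicity, all at the transition state. O2 is the neighbour of the varied carbon, and the bond to ask about is O2-C8. There the calculation finds that the share of its change in bond order that O2-C8 has made at the transition state of the methyl member, 46%, is smaller than that at the transition state of the hydroxy member, 59%. Within the hydroxy member, at the transition state of the hydroxy member, O2-C8 is further along than C4-O7, and at the transition state of the hydroxy member, O2-C8 and C8-O7 are about equally far along.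

Does the share reached by O2-C8 go along with the barrier in this pair?

In this pair the lower barrier in electronic energy above the complex of the two partners at ωB97M-V/def2-TZVP//B3LYP-D3(BJ)/def2-SVP in the gas phase goes with the smaller share of its change in bond order that O2-C8 has made at the transition state.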